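On the left of `C/[N:4]=[CH:5]/[O:3][C:1](=O)c1cccc(Cl)c1>>C[N:4]([CH:5]=[O:3])[C:1](=O)c1cccc(Cl)c1`, a methyl group sits on N4, and N4 is joined by a double bond to C5, which bears one hydrogen and O3. As drawn, from left to right, this step is a Mumm rearrangement. The reactant holds a three-atom chain, N4, C5 and O3, with an acyl group on its oxygen end. That acyl group consists of the carbonyl carbon C1, an unlabelled carbonyl oxygen, and a benzene ring joined directly to C1. The six-membered ring bears one chlorine atom, meta to the point where C1 is attached. O3 is bonded to two carbons, C5 and C1, whereas N4 carries the methyl group and its double bond to C5. C1 is the carbon that changes partners: it bears the ring and its carbonyl oxygen on both sides of the arrow, and its remaining bond runs to O3 on the left and to N4 on the right. One bond forms and one breaks: N4-C1 forms and O3-C1 breaks. Within the chain, C5-O3 rises to a double bond and C5-N4 drops to a single bond. The hydrogen on C5 and the methyl group on N4 stay in place, and the aromatic ring keeps its chlorine. The product is an imide: N4 now bears three carbons, namely the methyl carbon, C5 and C1, and C5 is a formyl carbon, with O3 as its carbonyl oxygen. Barriers from the reactant at its lowest located minimum, in electronic energy, in the gas phase, on geometries optimised at B3LYP-D3(BJ)/def2-SVP. 22.7 kcal/mol at B3LYP-D3(BJ)/def2-SVP, 22.1 kcal/mol at B3LYP-D3(BJ)/def2-TZVP: this step's barrier moves by -0.6 kcal/mol between the two. In its class, 110 steps computed alike, the same change comes to -0.1 kcal/mol in the median and to between -0.6 kcal/mol and +0.5 kcal/mol in eight of ten: this step lies at the lower edge of that span. The class's median move, -0.1 kcal/mol, is small: what counts on a next step of this class computed alike is the allowance: the barrier at B3LYP-D3(BJ)/def2-SVP with the median added came within 0.6 kcal/mol of the barrier at B3LYP-D3(BJ)/def2-TZVP in eight of ten or more of these steps. For this step the sum is 22.6 kcal/mol and the barrier at B3LYP-D3(BJ)/def2-TZVP 22.1 kcal/mol: 0.5 kcal/mol apart, within the allowance; taken as it is, the barrier at B3LYP-D3(BJ)/def2-SVP misses that at B3LYP-D3(BJ)/def2-TZVP by 0.6 kcal/mol; this step is one of the 110 steps counted.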